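`CC(C)(C)[C:2]1=[CH:7][C:8](=O)[C:5](=[O:1])[N:6]1C>>CC(C)(C)/[C:2](=[N:6]\C)[CH:7]=[C:8]=O.[C-:5]#[O+:1]`

`C[N:6]1[C:5](=[O:1])[C:8](=O)[CH:7]=[C:2]1C(F)(F)F>>C/[N:6]=[C:2](\C(F)(F)F)[CH:7]=[C:8]=O.[C-:5]#[O+:1]`

As drawn, from left to right, either reaction is a loss of carbon monoxide from a pyrrole-2,3-dione to an imidoylketene.

The two structures differ at one place: C2 carries a tert-butyl group in the tert-butyl member and a trifluoromethyl group in the trifluoromethyl member. Each reactant is a five-membered ring made of N6, C5, C8, C7 and C2. N6 bears a methyl group, C5 and C8 are neighbouring carbonyl carbons, with O1 on C5, and C7 bears one hydrogen and is double-bonded to C2. In both members two ring bonds break, N6-C5 and C5-C8. C5 leaves the ring with O1 still attached, and this pair departs as carbon monoxide. In the same step, C5-O1 rises to a triple bond, N6-C2 rises to a double bond, C7-C2 drops to a single bond and C8-C7 rises to a double bond. The changed group sits on C2, which is in neither broken bond and stands next to N6, one end of the broken N6-C5 bond. The other product is an open chain. Its N6 keeps the methyl group and is double-bonded to C2, C2 keeps the changed group, and C8 keeps its oxygen as the ketene end.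

Two barriers that lie 1.0 kcal/mol or less apart count as too close to call; no structure is optimised anew for the other kind of energy: geometries and harmonic frequencies are those of B3LYP-D3(BJ)/def2-SVP; the zero of both barriers is the reactant at its lowest located minimum; all barriers here come from one level, B3LYP-D3(BJ)/def2-SVP, in the gas phase; to get the zero-point-corrected energy, the harmonic vibrations' zero-point energy is added to the electronic energy.

In electronic energy, the tert-butyl member has a barrier of 47.7 kcal/mol and the trifluoromethyl member one of 43.2 kcal/mol; the trifluoromethyl member's is the lower by 4.5 kcal/mol.

In the zero-point-corrected energy one finds a barrier of 44.1 kcal/mol for the tert-butyl member and of 39.8 kcal/mol for the trifluoromethyl member; between the two lies a gap of 4.3 kcal/mol, the trifluoromethyl member being the lower.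

The barriers move by -3.6 kcal/mol for the tert-butyl member and by -3.4 kcal/mol for the trifluoromethyl member between electronic energy and the zero-point-corrected energy; the trifluoromethyl member's barrier less the tert-butyl member's makes a gap of -4.5 kcal/mol before the change and of -4.3 kcal/mol after, a move of 0.2 kcal/mol.

Across 202 counted pairs of 139 reactions in this class, a single barrier moves by a median of 3.4 kcal/mol, the gap of a pair by a median of 0.1 kcal/mol, signs left aside; eight of ten gaps stay within 0.2 kcal/mol; among the 139 pairs with a called gap in electronic energy the order is the same in the zero-point-corrected energy for 138, the other way round for none and too close to call for 1; this pair is among those counted.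

As for a further pair of this class, the gap in electronic energy stands for the gap in the zero-point-corrected energy, give or take 0.2 kcal/mol in eight cases of ten; a single barrier is another matter: its median move, 3.4 kcal/mol, is at least twice the gap's, 0.1 kcal/mol; these numbers leave aside how near the harmonic treatment comes to the truth.

Worked on this pair: a move of 0.2 kcal/mol, within the allowance of 0.2 kcal/mol; the pair's order holds: the trifluoromethyl member has the lower barrier in electronic energy and in the zero-point-corrected energy.

How often such an estimate holds was counted on some computed cases of the class; for further cases it may hold less often.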